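`c1ccc([C@@H:9]2[CH:8]=[C:4](c3ccco3)[CH2:2][N:5]=[N:7]2)cc1`

As drawn, C9 carries a phenyl group and is joined to N7 and to C8. C4 carries a furan ring, bound through the ring carbon next to the furan oxygen. C2 is a methylene group that stands between C4 and N5. C8 bears one hydrogen and is double-bonded to C4, while N5 and N7 are joined by a double bond. The reactant therefore holds a six-membered ring with both nitrogens in it. C9 and C2 are its two saturated carbons, one on each side of the nitrogen pair, and C9 is also a stereocentre as drawn. The step reads `c1ccc([C@@H:9]2[CH:8]=[C:4](c3ccco3)[CH2:2][N:5]=[N:7]2)cc1>>c1ccc(/[CH:9]=[CH:8]/[C:4](c2ccco2)=[CH2:2])cc1.[N:5]#[N:7]`.

As drawn, from left to right, this step is a retro-Diels-Alder loss of dinitrogen from a 3,6-dihydropyridazine to a diene.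

Comparing the two sides gives the list of changes. Two bonds break, C2-N5 and C9-N7, and the two nitrogens leave the ring as dinitrogen. N7-N5 rises to the triple bond of that molecule. Among the carbons, C2-C4 rises to a double bond, C8-C9 rises to a double bond, and C4-C8 drops to a single bond. The four carbons stay joined in a chain, with the phenyl group at one end and a methylene group at the other. The furan ring stays on C4. No bond of either ring substituent stands on the list of changes.

What could be expected from these structures alone? The forecaster reasoned that dinitrogen should be a cheap fragment to lose, and it expected the barrier to reflect that. The forecaster argued that the phenyl group on C9 should ease the stretching of C9-N7, while the plain methylene C2 would gain such help only later. It expected C9-N7 to lengthen first and C2-N5 to follow within the same transition state. The forecaster reasoned that the strongly exothermic loss of nitrogen would pull the transition state toward the reactant side, but that both bonds would have to stretch before the triple bond could form. The forecaster concluded that the transition state should be central. The forecaster pictured a single saddle with no intermediate between the two ends, so the path would run in one stage.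

The path can now be followed from the reactant end. Energies are given in electronic energy at B3LYP-D3(BJ)/def2-SVP in the gas phase, unless something else is named, and a barrier is counted from the minimum at the reactant end of the path. For the bonds, the charges are IAO charges and the bond orders are of Wiberg's kind, in the IAO basis. The two carbon-nitrogen bonds of the ring are the place to look.

2% into the stretch of the path in which the bonds change, the electronic energy at B3LYP-D3(BJ)/def2-SVP in the gas phase stands at 2.2 kcal/mol above the minimum at the reactant end of the path; C2-N5 is 1.53 Å long (bond order 0.92), C9-N7 is 1.61 Å long (0.84).

Where does the transition state lie? The transition state comes at 28% of the stretch of the path in which the bonds change. What do the two carbon-nitrogen bonds look like there? 28% into the stretch of the path in which the bonds change, the electronic energy at B3LYP-D3(BJ)/def2-SVP in the gas phase stands at 6.4 kcal/mol above the minimum at the reactant end of the path; C2-N5 is 1.66 Å long (bond order 0.73), C9-N7 is 1.95 Å long (0.51).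

The climb comes out as a barrier of 6.4 kcal/mol in electronic energy above the minimum at the reactant end of the path at B3LYP-D3(BJ)/def2-SVP in the gas phase. Beside it stands a barrier of 11.0 kcal/mol in electronic energy above the minimum at the reactant end of the path at ωB97M-V/def2-TZVP//B3LYP-D3(BJ)/def2-SVP in the gas phase. The blind forecast of 24.0 kcal/mol for the barrier in electronic energy above the minimum at the reactant end of the path at B3LYP-D3(BJ)/def2-SVP in the gas phase lies 17.6 kcal/mol over the calculated value.

As for the place of the saddle point on the path, the blind forecast that the transition state would be central does not hold: judged by how far the bond changes have come, the transition state is early.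

Do the two bonds change together or one after the other? C9-N7 reaches half of its change at 31% of the stretch of the path in which the bonds change. C2-N5 reaches half of its change at 43% of that stretch. On the sequence of the two, the blind forecast that C9-N7 would change before C2-N5 along the path has the numbers leaning in its favour: they put C9-N7 ahead, though not by enough on every measure for a firm call.

Regarding the profile as a whole, the forecast that the path would run in one stage holds: the path has a single stage.

Past the saddle point, the same two bonds remain the ones to look at.

48% into the stretch of the path in which the bonds change, the electronic energy at B3LYP-D3(BJ)/def2-SVP in the gas phase stands at 0.6 kcal/mol above the minimum at the reactant end of the path; C2-N5 is 1.91 Å long (bond order 0.40), C9-N7 is 2.15 Å long (0.24). The point at 48% of that stretch is not the path's end: its energy stands 34.9 kcal/mol above the minimum at the product end of the path. The whole step has a -34.3 kcal/mol reaction energy in electronic energy between the minima at the two ends of the path at B3LYP-D3(BJ)/def2-SVP in the gas phase.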